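What does it cost to close the new ring in `C(C)c1c([c:1]c(c(c1)C#N)C(F)(F)F)N(C[CH:4]=[CH2:3])C([C@@]1(C)CC(=NN1)C(F)(F)F)=O>>C[C@@]1(C(N2C[C@H:4]([CH2:3])[c:1]3c(c(cc(c32)CC)C#N)C(F)(F)F)=O)NN=C(C1)C(F)(F)F`? As drawn, the step is a five-membered ring closure by an aryl radical onto an allyl group. In the reactant, C1 is the radical carbon of a benzene ring that also bears a cyano group and an ethyl group. One neighbour of C1 carries a trifluoromethyl group, and the other carries the nitrogen atom of the tether. That nitrogen holds the allyl group through its methylene carbon. It also holds a carbonyl group, which is joined to a methyl-bearing carbon of a second, nitrogen-containing ring. C4 is the inner alkene carbon of the allyl group and C3 its terminal carbon. One bond forms, C4-C1, and no bond breaks. C3-C4 turns into a single bond, and the radical centre in the product is C3. Two questions are open. How close do C4 and C1 stand at the transition state? Has C3-C4 begun to lengthen there? The optimised structure has a C4-C1 distance of 2.31 Å in the transition state and a C3-C4 distance of 1.34 Å at the transition state. For comparison, the alkene bond appears with C3-C4 of length 1.33 Å at the path's start and a C3-C4 distance of 1.48 Å in the path's last minimum. The new bond measures a C4-C1 distance of 1.53 Å at the product end of the path. For the energies, numbers mean gas-phase electronic energy, measured from the minimum on the reactant side. Both geometries and energies are those of a neural network potential, OrbMol v2. How high, then, is the climb? The computation returns a barrier of 1.5 kcal/mol. And where does the step finish? It carries a reaction energy of -33.6 kcal/mol from the first minimum to the last. One starting conformer stands behind the barrier. The potential stands in for ωB97M-V/def2-TZVPD.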